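`C[C:6](=[CH2:1])[CH-:7][N+:2]#[C:8]c1cccnc1`

Which bonds have to be made and which broken among C1, N2, C6, C7 and C8 when you read this reaction from left to right: `C[C:6](=[CH2:1])[CH-:7][N+:2]#[C:8]c1cccnc1>>C[C:6]1=[CH:7][N:2]=[C:8](c2cccnc2)[CH2:1]1`? The step drawn here, read from left to right, is a 1,5-electrocyclisation of a C-vinyl nitrile ylide. Start on the left, with the reactant. What is it? An open chain with a pyridine ring at one end. C1 is a methylene end, double-bonded to C6, and C6 carries a methyl group. C6 is joined by a single bond to C7, a carbon with one hydrogen and a formal negative charge. C7 is bonded to N2, which has a formal positive charge and a triple bond to C8. C8 carries the pyridine ring, attached with one ring carbon between the point of attachment and the ring nitrogen. And on the right? The product is a neutral molecule whose new ring has five members, one nitrogen and four carbons. Now you can answer the question. You make one new bond: C8-C1 forms. You break none. C6-C1 drops to a single bond, and C7-C6 rises to a double bond. C8-N2, a triple bond on the left, is a double bond on the right. The formal charges on N2 and C7 are gone. A reaction energy is the difference between the reactant and the product, each at its lowest located minimum; only the level of the energy changes: the geometries are those of B3LYP-D3(BJ)/def2-SVP; the energies are electronic, in the gas phase. For this step the calculation gives a reaction energy of -43.1 kcal/mol at B3LYP-D3(BJ)/def2-SVP and of -50.6 kcal/mol at ωB97M-V/def2-TZVP: the reaction energy shifts by -7.5 kcal/mol. Among the 99 steps counted for this class, the shift has a median of -8.9 kcal/mol, eight of ten from -9.8 kcal/mol to -7.5 kcal/mol; this step, one of those counted, lies at the upper end of that span. As to a further step of the class, take 8.9 kcal/mol off its reaction energy at B3LYP-D3(BJ)/def2-SVP to estimate the one at ωB97M-V/def2-TZVP, give or take 1.4 kcal/mol (how far the span above reaches from its median); what the margin covers is the shift's spread among the counted steps, not the error of either level. On this step: -43.1 kcal/mol less 8.9 kcal/mol gives -52.0 kcal/mol, against -50.6 kcal/mol at ωB97M-V/def2-TZVP, 1.4 kcal/mol away, inside the margin.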